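`N#CC[C:6]1=[C:3](Cl)[CH2:4][C:8](=[O:5])[CH2:2]1`

The ketone here is a five-membered ring of carbon atoms. C8 carries the carbonyl oxygen O5, and it stands between two methylene groups, C4 and C2. C4 is bonded to C3, which bears a chlorine atom. C2 is bonded to C6, which bears a cyanomethyl side chain. C3 and C6 are joined by the double bond of the ring. Each of these two alkene carbons is one bond from a methylene group and two bonds from the carbonyl carbon. The cyano group stands on the methylene group of the side chain, outside the ring.

Drawn in full, the step is `N#CC[C:6]1=[C:3](Cl)[CH2:4][C:8](=[O:5])[CH2:2]1>>N#CC[C:6]([C:3](Cl)=[CH2:4])=[CH2:2].[C-:8]#[O+:5]`. The step drawn here, read from left to right, is a cheletropic loss of carbon monoxide from a cyclic ketone to a diene.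

Comparing the two sides of the drawing, C4-C8 breaks and C2-C8 breaks, and that removes C8 with O5 as carbon monoxide. What remains of the ring is an open chain of four carbons, C4, C3, C6 and C2. C4-C3 rises to a double bond, C6-C2 rises to a double bond, and C3-C6 drops to a single bond. The carbon-oxygen bond, a double bond in the ketone, is drawn as a triple bond in carbon monoxide.

Two bonds at one carbon thus have to go, and the drawing alone leaves several things open. Where along the path does the transition state lie? How high is the barrier on this path? Do C4-C8 and C2-C8 change together or one after the other? And how does the energy of the two products stand against that of the ketone?

Two conventions apply to the numbers. What follows is electronic energy at B3LYP-D3(BJ)/def2-SVP in the gas phase wherever nothing else is named, with each barrier counted from the minimum at the reactant end of the path. The bond orders are of Wiberg's kind, in the IAO basis.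

Attention belongs on the carbonyl carbon and its two ring bonds. At 2% of the stretch of the path in which the bonds change the electronic energy at B3LYP-D3(BJ)/def2-SVP in the gas phase is 19.5 kcal/mol above the minimum at the reactant end of the path, with C4-C8 at 1.60 Å (bond order 0.90), C2-C8 at 1.59 Å (0.91).

The next thing to look for is the top of the profile. The transition state comes at 51% of the stretch of the path in which the bonds change, and judged by how far the bond changes have come, the transition state is central. In the calculation the climb to that saddle point comes out as a barrier in electronic energy above the minimum at the reactant end of the path at B3LYP-D3(BJ)/def2-SVP in the gas phase that comes to 54.7 kcal/mol. Beside it stands a barrier in electronic energy above the minimum at the reactant end of the path at ωB97M-V/def2-TZVP//B3LYP-D3(BJ)/def2-SVP in the gas phase that comes to 56.8 kcal/mol.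

Then there is the order of the two ring bonds at C8. Along the path C2-C8 and C4-C8 change together. Along the path the bonds change in one stage. C4-C8 reaches half of its change at 47% of the stretch of the path in which the bonds change, and C2-C8 reaches half of its change at 47% of that stretch.

Beyond the transition state, the bonds to look at again are those that join C8 to its methylene neighbours. At 74% of the stretch of the path in which the bonds change the electronic energy at B3LYP-D3(BJ)/def2-SVP in the gas phase is 47.7 kcal/mol above the minimum at the reactant end of the path, with C4-C8 at 2.39 Å (bond order 0.15), C2-C8 at 2.38 Å (0.15). The point at 74% of that stretch is not the path's end: its energy stands 18.6 kcal/mol above the minimum at the product end of the path. The step has a reaction energy in electronic energy between the minima at the two ends of the path at B3LYP-D3(BJ)/def2-SVP in the gas phase that comes to 29.1 kcal/mol. With the geometries unchanged, a better level, ωB97M-V/def2-TZVP, gives this step a reaction energy of +24.6 kcal/mol.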